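`Clc1ccc(/[C:1](=[CH:7]/[CH:3]=[CH2:6])[CH:4]=[CH2:8])cc1`

Start with the groups, class, and look at C1: it carries a chlorophenyl ring, with the chlorine para to the point of attachment. Next to C1 stand two carbons. One is C4, the inner carbon of a vinyl group that ends in C8. The other is C7, which in turn carries a second vinyl group, C3 and C6. Apart from the ring on C1, these six carbons carry only hydrogens. Now write the reaction out: `Clc1ccc(/[C:1](=[CH:7]/[CH:3]=[CH2:6])[CH:4]=[CH2:8])cc1>>Clc1ccc([C:1]2=[CH:4][CH2:8][CH2:6][CH:3]=[CH:7]2)cc1`.

What do you see along the chain? Read from C8 to C6 and you meet three double bonds, C4-C8, C7-C1 and C6-C3, joined by two single bonds, C1-C4 and C3-C7. So you have a conjugated triene with a methylene end at C8 and another at C6.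

What has to happen to reach the product? Look at those two ends: in the product they are bonded, so C6-C8 forms. That closes a six-membered carbocycle, and going round it you pass C1, C4, C8, C6, C3 and C7. What becomes of the three double bonds? C4-C8 drops to a single bond, C7-C1 drops to a single bond, and C6-C3 drops to a single bond. C1-C4 rises to a double bond, and C3-C7 rises to a double bond. You end with a cyclohexadiene: its two double bonds are linked through C7-C1, and its two methylene carbons, C8 and C6, are neighbours. The chlorophenyl ring stays on C1, now a ring carbon. No atom enters or leaves, so product and reactant are isomers.

How high is the pass on the way to this ring? Each number in a solvent rests on single points at the gas-phase geometries, in electronic energy at B3LYP-D3(BJ)/def2-SVP, and is set against the gas phase; the barrier is counted from the minimum at the reactant end of the path; up to 0.5 kcal/mol counts as about the same. The calculation gives this ring closure a barrier of 19.5 kcal/mol in the gas phase. Acetonitrile lowers the barrier by 0.4 kcal/mol in the conductor-like model and lowers it by 0.9 kcal/mol in SMD: the first counts as about the same as in the gas phase. Toluene lowers the barrier by 0.2 kcal/mol in the conductor-like model and lowers it by 0.6 kcal/mol in SMD: the first counts as about the same as in the gas phase. Between the two solvents in the conductor-like model the barrier differs by 0.2 kcal/mol, which counts as about the same. Charges are IAO charges. The labelled atoms are the six chain carbons C8, C4, C1, C7, C3 and C6: at them C6-C8 forms, C3-C7 and C1-C4 rise to double bonds, and C4-C8, C7-C1 and C6-C3 drop to single bonds. At the transition state the labelled atoms bear about as much charge, signs aside, as at the reactant end of the path. Of every 100 steps computed alike whose labelled atoms bear about as much charge, signs aside, at the transition state, acetonitrile in the conductor-like model lowers the barrier in 51, leaves it about the same in 33 and raises it in 16: this step is one of the 33 with about the same barrier; in SMD acetonitrile lowers this step's barrier.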